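`CC[c:6]1o[cH:4][cH:8][cH:1]1.N#C/[CH:2]=[CH:3]\C#N>>CC[C@@:6]12O[C@@H:4]([CH:8]=[CH:1]1)[C@@H:3](C#N)[C@H:2]2C#N`

`CO[c:6]1o[cH:4][cH:8][cH:1]1.N#C/[CH:2]=[CH:3]\C#N>>CO[C@:6]12O[C@H:4]([CH:8]=[CH:1]1)[C@H:3](C#N)[C@@H:2]2C#N`

Read from left to right, both reactions drawn here are of one class: each is a Diels-Alder reaction.

What stays the same in both reactions is the dienophile, an alkene whose carbons C2 and C3 each carry a cyano group, the two groups cis across the C2-C3 double bond. The five-membered furan ring is also common to both: its oxygen joins C6 and C4, and the diene runs through C6, C1, C8 and C4, with double bonds at C6-C1 and C8-C4. In the ethyl member and the methoxy member alike, two bonds form: C6-C2 and C4-C3. Every pair of atoms joined in the reactants stays joined in the product, and no bond breaks. C2-C3 drops to a single bond, C6-C1 and C8-C4 each drop to a single bond, and C1-C8 rises to a double bond. The one group that is changed sits on C6, an atom that gains a bond: an ethyl group in the ethyl member, a methoxy group in the methoxy member. C4, the other furan carbon that gains a bond, carries hydrogen. Each product is bicyclic: a six-membered carbon ring of C6, C1, C8, C4, C3 and C2, bridged between C6 and C4 by the furan oxygen, with cyano groups on C2 and C3 and the changed group on the bridgehead C6.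

Either member's barrier starts from the separated molecules; every barrier below is an electronic energy at B3LYP-D3(BJ)/def2-SVP; no lower barrier is named where the two lie within 1.0 kcal/mol; each structure is the one optimised in the gas phase, and the solvent model is laid on it by a single point. In the gas phase one finds a barrier of 10.8 kcal/mol for the ethyl member and of 9.0 kcal/mol for the methoxy member: the methoxy member has the lower one, by 1.8 kcal/mol. In a conductor-like polarizable continuum model of toluene, the ethyl member has a barrier of 10.1 kcal/mol and the methoxy member one of 8.5 kcal/mol; the gap is 1.6 kcal/mol, and the lower barrier is the methoxy member's. The barriers move by -0.7 kcal/mol for the ethyl member and by -0.5 kcal/mol for the methoxy member between the gas phase and the conductor-like model of toluene; the methoxy member's barrier less the ethyl member's makes a gap of -1.8 kcal/mol before the change and of -1.6 kcal/mol after, a move of 0.2 kcal/mol. For the 3,493 pairs counted in this class, which 3,736 reactions make up, the median size of a barrier's move is 0.4 kcal/mol, that of a gap's move 0.2 kcal/mol; 0.5 kcal/mol or less holds for eight of ten gaps; of the 2,041 pairs whose gap is called in the gas phase, the order is kept in the conductor-like model of toluene by 1,891, turned round by none and too close to call for 150; this pair is one of those counted. As for a further pair of this class, the gap in the conductor-like model of toluene is usually found within 0.5 kcal/mol of the gap in the gas phase; a barrier by itself moves by 0.4 kcal/mol in the median, at least twice as far as a gap (0.2 kcal/mol); what is counted is how the change of medium carries through a pair, not the error of the continuum model. For this pair the gap's move is 0.2 kcal/mol: within the 0.5 kcal/mol of eight in ten; and the order stands: the lower barrier is the methoxy member's in the gas phase and in the conductor-like model of toluene.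

How often such an estimate holds was counted on some computed cases of the class; for further cases it may hold less often.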